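What does one methyl group on a carbonyl carbon do to this ring closure?

I start from the drawings. The methyl member is `Cl[C:8]([CH:3]=[C:5]=[O:4])=[O:1].C[CH:7]=[O:10]>>C[C@H:7]1[O:1][C:8](Cl)=[CH:3][C:5](=[O:4])[O:10]1`. The hydrogen member is `Cl[C:8]([CH:3]=[C:5]=[O:4])=[O:1].[CH2:7]=[O:10]>>Cl[C:8]1=[CH:3][C:5](=[O:4])[O:10][CH2:7][O:1]1`.

I read the labels before anything else. In the chlorine-bearing molecule, C8 carries the chlorine and a double bond to O1. C3 carries one hydrogen and links C8 to C5. C5 is doubly bonded to both C3 and O4. In the carbonyl partner, C7 is the carbon and O10 the oxygen.

Now the bonds. Two bonds form: O1-C7 and C5-O10. The drawn product has a six-membered ring. C8-C3 rises to a double bond. O1-C8 drops to a single bond. C3-C5 drops to a single bond. C7-O10 drops to a single bond. C8 keeps its chlorine, and C5 keeps O4.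

The two members differ at one position, the group on C7: methyl in one, hydrogen in the other. That group sits directly on an atom that gains a bond. Its neighbour O10 gains a bond as well.

I put down my questions. Does the group on C7 change the barrier? Which of the two new bonds shows a difference? What happens to the charge on C7?

The barrier comes first, and I fix what it means: barriers are counted from the separated molecules; unless something else is named they are given in electronic energy, in the gas phase, at ωB97M-V/def2-TZVP//B3LYP-D3(BJ)/def2-SVP. I take the comparison now: from the hydrogen member to the methyl member the barrier in electronic energy above the separated molecules at ωB97M-V/def2-TZVP//B3LYP-D3(BJ)/def2-SVP in the gas phase goes down by 2.1 kcal/mol, from 5.1 kcal/mol to 3.0 kcal/mol.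

Next I look inside each transition state. I need the terms for that: the charges are IAO charges and the bond orders are of Wiberg's kind, in the IAO basis, at B3LYP-D3(BJ)/def2-SVP. I place both members on the path: the transition state is early in both members.

I begin with the bond that forms on C7 itself, O1-C7, and I add the ketene-side carbon C5. The two members are about the same in the share of its change in bond order that O1-C7 has made and the charge on C5, all at the transition state.

I move on to the bond at the neighbouring oxygen. How far has C5-O10 come? The share of its change in bond order that C5-O10 has made at the transition state of the methyl member, 40%, is larger than that at the transition state of the hydrogen member, 30%.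

I stay with the methyl member and compare its two new bonds. There, at the transition state of the methyl member, O1-C7 is less advanced than C5-O10.

Now the atoms. What charge sits on C7, the carbon that carries the group? The charge on C7 at the transition state of the methyl member, 0.32 e, is more positive than that at the transition state of the hydrogen member, 0.18 e.

And O1, the oxygen that is bonding to C7? The charge on O1 at the transition state of the hydrogen member, -0.39 e, is more positive than that at the transition state of the methyl member, -0.42 e.

I go on to the end of the step. Where does each member finish once the ring is closed? The reaction energy in electronic energy between the separate, relaxed molecules of the two sides at ωB97M-V/def2-TZVP//B3LYP-D3(BJ)/def2-SVP in the gas phase for the methyl member, -23.2 kcal/mol, is higher than that for the hydrogen member, -25.1 kcal/mol.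

One pair of barriers is left, from the level of the geometries: the barrier in electronic energy above the separated molecules at B3LYP-D3(BJ)/def2-SVP in the gas phase for the methyl member, -1.3 kcal/mol, is lower than that for the hydrogen member, 0.4 kcal/mol.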